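`COc1cccc([C:6](=[O:2])[CH2:4][SiH:1](C)C)c1>>COc1cccc([C:6]([O:2][SiH:1](C)C)=[CH2:4])c1`

`C[SiH:1](C)[CH2:4][C:6](c1cccc(Br)c1)=[O:2]>>C[SiH:1](C)[O:2][C:6](c1cccc(Br)c1)=[CH2:4]`

Taken from left to right as drawn, the one reaction is a 1,3-shift of a silyl group from carbon to oxygen and so is the other.

The single change between the two structures is one ring substituent: the methoxy member carries a methoxy group on the aromatic ring, and the bromo member carries a bromine atom in its place. On the left-hand side of each reaction stands a ketone. Its carbonyl carbon C6 is double-bonded to O2 and bonded to the aromatic ring and to the methylene carbon C4, and C4 is bonded to Si1, a silicon atom bearing two methyl groups and one hydrogen. On the right-hand side of each reaction stands a silyl enol ether: O2 is bonded to both Si1 and C6, and C6 is double-bonded to C4, a methylene end. In both members, Si1-O2 forms and Si1-C4 breaks. C6-O2 drops to a single bond, and C4-C6 rises to a double bond. The changed group is attached to none of the atoms Si1, O2, C4 and C6. The ring carbon bonded to C6 stands next to one of these atoms, and on each side of each reaction the methoxy group or the bromine atom is attached at the position meta to that ring carbon.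

Both reaction energies are defined alike: the difference between the reactant and the product, each at its lowest located minimum, with the left-hand side subtracted; the reaction energies compared are electronic ones, from the single level B3LYP-D3(BJ)/def2-SVP; reaction energies are ranked with their signs, the more negative being the lower, and not ranked at 1.0 kcal/mol or less apart; reactants and products keep their gas-phase structures, and the solvent model is applied to these in a single-point calculation.

The methoxy member's reaction energy in the gas phase amounts to -5.4 kcal/mol, the bromo member's to -6.9 kcal/mol; the difference comes to 1.5 kcal/mol, and the lower value belongs to the bromo member.

In a conductor-like polarizable continuum model of acetonitrile the reaction energy of the methoxy member is -4.1 kcal/mol and that of the bromo member -5.1 kcal/mol, 1.0 kcal/mol from each other: no lower member is named.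

The bromo member's reaction energy less the methoxy member's equals the energy of an exchange on paper, in which the bromo member's reaction runs forwards and the methoxy member's backwards.

As the medium changes, the methoxy member's reaction energy shifts by +1.3 kcal/mol, the bromo member's by +1.8 kcal/mol; with its sign, the difference is -1.5 kcal/mol before and -1.0 kcal/mol after the change, 0.5 kcal/mol apart.

The count for this class covers 196 pairs built from 185 reactions: one reaction energy shifts by 1.9 kcal/mol and a pair's difference by 0.4 kcal/mol (median sizes); in eight pairs out of ten the difference changes by 0.7 kcal/mol at most; 145 pairs can be ranked in the gas phase, and in the conductor-like model of acetonitrile the ranking is unchanged in 135, reversed in none and lost, as too close, in 10; that count includes this pair.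

Given a further pair from this class, carry the difference in the gas phase over unchanged; eight times out of ten the difference in the conductor-like model of acetonitrile lies within 0.7 kcal/mol of that; the ranking is kept in 135 of 145 ranked pairs; one reaction energy alone shifts by 1.9 kcal/mol in the median, at least double the 0.4 kcal/mol of a difference; the counts compare one setting with the other and give no verdict on the continuum model.

The rule, applied to this pair, misses by 0.5 kcal/mol, within the 0.7 kcal/mol allowed; and a ranking is possible in the gas phase (the bromo member lower) but not in the conductor-like model of acetonitrile.

How often such an estimate holds was counted on some computed cases of the class; for further cases it may hold less often.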